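`c1cc(/[CH:7]=[CH:8]/[CH2:4][SiH3:9])co1>>c1cc([C@@H:7]([SiH3:9])[CH:8]=[CH2:4])co1`

`FC(F)(F)c1ccc(/[CH:7]=[CH:8]/[CH2:4][SiH3:9])cc1>>FC(F)(F)c1ccc([C@@H:7]([CH:8]=[CH2:4])[SiH3:9])cc1`

Read from left to right, both reactions drawn here are of one class: each is a 1,3-silyl shift of an allylsilane.

Both reactions share one reacting core. In each reactant a silyl group, the silicon atom Si9 with three hydrogens, is bonded to the methylene carbon C4; C4 is bonded to C8, and a double bond, drawn trans, joins C8 to C7. C7 carries one hydrogen and a ring. In both reactions the Si9-C7 bond forms and the Si9-C4 bond breaks, which places silicon at the opposite end of the three-carbon chain. C8-C7 drops to a single bond, and C4-C8 rises to a double bond.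

The one group that differs is the ring on C7, an atom that gains a bond in this step. In the 3-furyl member it is a five-membered ring of four carbons and one oxygen, attached through a ring carbon that is not bonded to the oxygen. In the 4-(trifluoromethyl)phenyl member it is a six-membered carbon ring, with the trifluoromethyl group on the ring carbon opposite the point of attachment. Each product is an isomer of its reactant: C8 and C4 form a terminal vinyl group, and C7, a stereocentre as drawn, bears Si9, one hydrogen, C8 and the ring.

The geometries come from B3LYP-D3(BJ)/def2-SVP for both levels; no lower barrier is named where the two lie within 1.0 kcal/mol; a barrier means, for both members, the height above the reactant at its lowest located minimum; all barriers here are electronic energies in the gas phase. At M06-2X/def2-TZVP, the 3-furyl member has a barrier of 47.5 kcal/mol and the 4-(trifluoromethyl)phenyl member one of 44.8 kcal/mol; the gap is 2.7 kcal/mol, and the lower barrier is the 4-(trifluoromethyl)phenyl member's. The 3-furyl member comes to a barrier of 49.1 kcal/mol at ωB97M-V/def2-TZVP, the 4-(trifluoromethyl)phenyl member to one of 46.8 kcal/mol: the two lie 2.3 kcal/mol apart, and the 4-(trifluoromethyl)phenyl member has the lower barrier. From M06-2X/def2-TZVP to ωB97M-V/def2-TZVP the 3-furyl member's barrier moves by +1.6 kcal/mol and the 4-(trifluoromethyl)phenyl member's by +2.0 kcal/mol: the gap (the 4-(trifluoromethyl)phenyl member's barrier less the 3-furyl member's) goes from -2.7 kcal/mol to -2.3 kcal/mol and so moves by 0.4 kcal/mol. For the 245 pairs counted in this class, which 186 reactions make up, a gap moves by 0.2 kcal/mol in the median where a barrier moves by 1.4 kcal/mol (sizes alone), and by 0.6 kcal/mol or less in eight pairs of ten; among the 153 pairs with a called gap at M06-2X/def2-TZVP the order is the same at ωB97M-V/def2-TZVP for 140, the other way round for none and too close to call for 13; the count takes in this pair too. Should a further pair of this class come up, the gap at M06-2X/def2-TZVP carries over to ωB97M-V/def2-TZVP as it is, within 0.6 kcal/mol in eight cases of ten; a single barrier is another matter: its median move, 1.4 kcal/mol, is at least twice the gap's, 0.2 kcal/mol; these numbers leave aside how near either level comes to the truth. The gap of this pair moves by 0.4 kcal/mol, which lies within the 0.6 kcal/mol that covers eight cases of ten; the pair's order holds: the 4-(trifluoromethyl)phenyl member has the lower barrier at M06-2X/def2-TZVP and at ωB97M-V/def2-TZVP.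

How often such an estimate holds was counted on some computed cases of the class; for further cases it may hold less often.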